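I start with what is drawn: `COc1ccc([C:1]2=[C:7](C)[CH2:8][C:6](=[O:5])[CH2:2]2)cc1>>COc1ccc([C:1]([C:7](C)=[CH2:8])=[CH2:2])cc1.[C-:6]#[O+:5]`. C6 carries the carbonyl oxygen O5 and sits between two methylene carbons, C2 and C8. C1 carries the methoxy-substituted benzene ring. C7 carries a methyl group. C1 and C7 share the double bond of the ring. The ring has five atoms: C1, C2, C6, C8 and C7.

Now I read off the changes. C8-C6 breaks and C2-C6 breaks, so two bonds break and C6 leaves with O5. C8-C7 rises to a double bond. C1-C2 rises to a double bond. C7-C1 drops to a single bond. The product side draws a triple bond between C6 and O5. The step drawn here, read from left to right, is a cheletropic loss of carbon monoxide from a cyclic ketone to a diene.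

The saddle point and the minima on both sides were optimised at B3LYP-D3(BJ)/def2-SVP, in gas phase. Every other level is a single point on those structures. I have three questions. How high is the saddle point above the ketone? What does each other level give for that climb? How far apart do the two sides lie?

I need a convention first: unless something else is named, an energy here is an electronic energy at B3LYP-D3(BJ)/def2-SVP in the gas phase, and a barrier is counted from the reactant at its lowest located minimum. The step starts with a 56.5 kcal/mol barrier in electronic energy above the reactant at its lowest located minimum at B3LYP-D3(BJ)/def2-SVP in the gas phase. I take the single point that leaves out the dispersion term, and it gives a 58.2 kcal/mol barrier in electronic energy above the reactant at its lowest located minimum at B3LYP/def2-SVP//B3LYP-D3(BJ)/def2-SVP in the gas phase. Next I change the basis set, and the climb comes out as a 54.7 kcal/mol barrier in electronic energy above the reactant at its lowest located minimum at B3LYP-D3(BJ)/6-31G(d)//B3LYP-D3(BJ)/def2-SVP in the gas phase. Then I change both functional and basis set, and I get a 61.1 kcal/mol barrier in electronic energy above the reactant at its lowest located minimum at ωB97X-D/6-311+G(d,p)//B3LYP-D3(BJ)/def2-SVP in the gas phase.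

Now the two sides of the step. The ketone on one side, the diene and carbon monoxide on the other, and I begin with a 33.0 kcal/mol reaction energy in electronic energy between the separate, relaxed molecules of the two sides at B3LYP-D3(BJ)/def2-SVP in the gas phase. The single point with the dispersion term left out yields a 30.1 kcal/mol reaction energy in electronic energy between the separate, relaxed molecules of the two sides at B3LYP/def2-SVP//B3LYP-D3(BJ)/def2-SVP in the gas phase. The change of basis set brings a 32.5 kcal/mol reaction energy in electronic energy between the separate, relaxed molecules of the two sides at B3LYP-D3(BJ)/6-31G(d)//B3LYP-D3(BJ)/def2-SVP in the gas phase. The last single point brings a 31.5 kcal/mol reaction energy in electronic energy between the separate, relaxed molecules of the two sides at ωB97X-D/6-311+G(d,p)//B3LYP-D3(BJ)/def2-SVP in the gas phase.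

I go back to the barrier and take the shifts in the same order. At B3LYP-D3(BJ)/def2-SVP, in electronic energy, the D3(BJ) dispersion term lowers the barrier, counted from the reactant at its lowest located minimum, by 1.8 kcal/mol. Next, the basis set: in electronic energy in the gas phase, the change from B3LYP-D3(BJ)/def2-SVP to B3LYP-D3(BJ)/6-31G(d)//B3LYP-D3(BJ)/def2-SVP lowers the barrier, counted from the reactant at its lowest located minimum, by 1.8 kcal/mol. I finish with the change of both: in electronic energy in the gas phase, the change from B3LYP-D3(BJ)/def2-SVP to ωB97X-D/6-311+G(d,p)//B3LYP-D3(BJ)/def2-SVP raises the barrier, counted from the reactant at its lowest located minimum, by 4.6 kcal/mol. Outside that comparison, ωB97M-V/def2-TZVP, which benchmarks usually find more accurate, gives this step a reaction energy of +27.0 kcal/mol on the same geometries.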